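`O=[C:2]1[CH:6]=[C:4](Cl)[C@@H:3]1Oc1ccccc1>>O=[C:2]=[CH:6]/[C:4](Cl)=[CH:3]/Oc1ccccc1`

`O=[C:2]1[CH:6]=[C:4](Cl)[C@H:3]1c1ccncc1>>O=[C:2]=[CH:6]/[C:4](Cl)=[CH:3]/c1ccncc1`

As drawn, from left to right, either reaction is an electrocyclic ring opening of a cyclobutenone to a vinylketene.

The single change between the two structures lies on C3: the phenoxy member carries a phenoxy group there, with an oxygen atom between C3 and a benzene ring, and the 4-pyridyl member carries a pyridine ring, joined directly to C3 through the ring carbon opposite its nitrogen. Each reactant is a cyclobutenone, a four-membered carbon ring with a ketone and one ring double bond. In that ring, C2 is the carbonyl carbon, C6 bears a hydrogen, C4 bears a chlorine, and C3 bears a hydrogen as well as the varied group. The ring runs C2, C6, C4, C3 and back to C2. In both reactions C2-C3 breaks and the ring opens. C2-C6 rises to a double bond, C4-C3 rises to a double bond, and C6-C4 drops to a single bond. The varied group therefore sits directly on a reacting atom, one end of the bond that breaks. Each product is an open-chain vinylketene: the ketene unit spans the oxygen, C2 and C6, and the chlorine stays on C4, while the varied group stays on C3.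

Both media are asked on one set of geometries, optimised in the gas phase; for either member a barrier is the height above the reactant at its lowest located minimum; at 1.0 kcal/mol or less a gap counts as too close to call; the numbers compared are electronic energies at B3LYP-D3(BJ)/def2-SVP. The phenoxy member comes to a barrier of 19.9 kcal/mol in the gas phase, the 4-pyridyl member to one of 18.1 kcal/mol; the gap is 1.8 kcal/mol, and the lower barrier is the 4-pyridyl member's. The barriers in a conductor-like polarizable continuum model of toluene are 20.5 kcal/mol for the phenoxy member and 18.7 kcal/mol for the 4-pyridyl member: the 4-pyridyl member has the lower one, by 1.8 kcal/mol. The barriers move by +0.6 kcal/mol for the phenoxy member and by +0.6 kcal/mol for the 4-pyridyl member between the gas phase and the conductor-like model of toluene; the gap, the 4-pyridyl member's barrier less the phenoxy member's, stays at -1.8 kcal/mol: no move, to the tenth. Among 350 counted pairs that 307 reactions of the class form, by size, the median move is 0.8 kcal/mol for a barrier and 0.2 kcal/mol for a gap, and eight gaps of ten move by 0.4 kcal/mol or less; where the gap is called in the gas phase, in 237 pairs, the order holds in the conductor-like model of toluene in 224, turns in none and is too close to call in 13; the count holds this pair too. Where a further pair of the class comes in, what the gap is in the gas phase serves as the estimate in the conductor-like model of toluene, and 0.4 kcal/mol is what eight of ten keep within; a barrier by itself moves by 0.8 kcal/mol in the median, at least twice as far as a gap (0.2 kcal/mol); these numbers leave aside how near the continuum model comes to the truth. This pair's own move of the gap, 0.0 kcal/mol, lies within the 0.4 kcal/mol of eight in ten; the 4-pyridyl member has the lower barrier in the gas phase and in the conductor-like model of toluene alike: the order holds.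

How often such an estimate holds was counted on some computed cases of the class; for further cases it may hold less often.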